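At the reactant end of the path stands `C=[C:6]([CH:8]=O)[C:5](N)=[C:1](C)C`, with every bond as drawn. C6 carries the formyl carbon C8 and a terminal methylene group. C5, next to it, carries the amino group. C1, at the other side of C5, carries two methyl groups. The chain of carbon atoms that matters runs C8, C6, C5, C1.

The product is `C=[C:6]=[C:5](N)[C:1](C)(C)[CH:8]=O`. Reading the two structures side by side, the formyl group has moved from one end of that chain to the other. C1-C8 forms. C6-C8 breaks. C5-C6 rises to a double bond, so that C6 now stands in the middle of two double bonds in a row. C5-C1 drops to a single bond, and C1 ends with four carbon neighbours. The four labelled atoms close a ring of four at the transition state.

Three questions are open. How high is the climb? Where on the path does its top lie? And how do the making of one bond to C8 and the loosing of the other relate to each other?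

Some conventions are needed for the walk along the path. For the energies, the level is B3LYP-D3(BJ)/def2-SVP in the gas phase and the energies are given in electronic energy, unless something else is named; a barrier is counted from the minimum at the reactant end of the path. For the bonds, the bond orders are of Wiberg's kind, in the IAO basis.

The place to look at is C8 and its two partners, the old one and the new one. How close has C8 come to C1 in the middle of the stretch, and what does it still hold of C6? In the calculation, 51% into the stretch of the path in which the bonds change, the electronic energy at B3LYP-D3(BJ)/def2-SVP in the gas phase stands at 43.8 kcal/mol above the minimum at the reactant end of the path; C1-C8 is 2.08 Å long (bond order 0.28), C6-C8 is 1.61 Å long (0.86).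

Where is the top of the climb? The calculation finds that the transition state lies at 67% of the stretch of the path in which the bonds change. As for its character, judged by how far the bond changes have come, the transition state is central.

How do the two bonds to C8 stand there? According to the calculation, at the transition state, C1-C8 is further along than C6-C8. The midpoints of the two changes can also be located: C1-C8 is half changed at 61% of the stretch of the path in which the bonds change, and C6-C8 is half changed at 69% of that stretch. Is there any resting place on the way? The calculation finds that the path has a single stage.

How high is the top? The path's own profile shows a 55.0 kcal/mol barrier in electronic energy above the minimum at the reactant end of the path at B3LYP-D3(BJ)/def2-SVP in the gas phase. An energy on the same geometries with the second method comes out as a 53.4 kcal/mol barrier in electronic energy above the minimum at the reactant end of the path at ωB97M-V/def2-TZVP//B3LYP-D3(BJ)/def2-SVP in the gas phase.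

What remains is the product end of the stretch. The thing to look at is again C8, now between its new partner C1 and the carbon it has left. In the calculation, 99% into the stretch of the path in which the bonds change, the electronic energy at B3LYP-D3(BJ)/def2-SVP in the gas phase stands at 30.0 kcal/mol above the minimum at the reactant end of the path; C1-C8 is 1.56 Å long (bond order 0.90), C6-C8 is 2.44 Å long (0.08).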